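The bonds to be made and changed stand in `CC[N:9]=[N+:1]=[N-:6].COC(=O)[C:5]#[C:8]C(F)(F)F>>CC[n:9]1[n:1][n:6][c:5](C(=O)OC)[c:8]1C(F)(F)F`: N9-C8 and N6-C5 form, and N9-N1, N1-N6 and C8-C5 remain as bonds with their order reduced. The step drawn here, read from left to right, is a 1,3-dipolar cycloaddition of an azide to an alkyne. The azide is ethyl azide, `CC[N:9]=[N+:1]=[N-:6]`, a chain of three nitrogen atoms on an ethyl group. N9 is the atom that carries the ethyl group through its methylene carbon, N1 is the middle atom with the formal positive charge, and N6 is the terminal atom with the formal negative charge. The alkyne, `COC(=O)[C:5]#[C:8]C(F)(F)F`, has C5 and C8 as its two triply bonded carbons, and neither bears a hydrogen. C5 carries a methyl ester group, joined through the carbonyl carbon; C8 carries a trifluoromethyl group. The two ends of each molecule differ from one another, and the drawing pairs them in one definite way: N9, the ethyl-bearing end of the azide, bonds to C8, the trifluoromethyl-bearing end of the alkyne, and N6, the bare terminal nitrogen, bonds to C5, the ester-bearing carbon. In the azide as drawn, N9-N1 and N1-N6 are both double bonds; in the alkyne, C8-C5 is a triple bond. The two new bonds close a ring of five atoms in the product, a triazole, in which N9 keeps the ethyl group, C8 the trifluoromethyl group and C5 the ester group, while N1 and N6 bear no substituent and the formal charges of the azide are gone. The geometries come from B3LYP-D3(BJ)/def2-SVP; the barriers, electronic energies in the gas phase, count from the separated molecules. The barrier of this step: 13.2 kcal/mol at M06-2X/def2-TZVP; 11.1 kcal/mol at ωB97M-V/def2-TZVP; the move, -2.1 kcal/mol. Its class, 125 steps computed alike, has a median of -2.7 kcal/mol for that change, with eight of ten from -3.2 kcal/mol to -2.3 kcal/mol: this step lies over the upper end of that span. The barrier at M06-2X/def2-TZVP with the class's median added came within 0.5 kcal/mol of the barrier at ωB97M-V/def2-TZVP in eight of ten or more of these steps: allow for as much on a next step of the class. This step's own sum, 10.5 kcal/mol, misses its barrier at ωB97M-V/def2-TZVP by 0.6 kcal/mol: more than the allowance.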